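In `C[C:2](C)=[CH:7]C(F)(F)F`, C2 carries two methyl groups, and C7, the other carbon of the double bond, carries the trifluoromethyl group and one hydrogen. In `[CH:3]#[N+:8][CH2-:4]`, N8 bears a formal positive charge and stands between two carbons: C3, which has one hydrogen and a triple bond to N8, and C4, a methylene end with a formal negative charge.

The two carbon ends of the one molecule can meet the two ends of the double bond in two ways. Path 2 is drawn as `[CH:3]#[N+:8][CH2-:4].C[C:2](C)=[CH:7]C(F)(F)F>>C[C:2]1(C)[CH2:4][N:8]=[CH:3][C@H:7]1C(F)(F)F`: C3-C7 forms and C4-C2 forms. Path 1 is drawn as `[CH:3]#[N+:8][CH2-:4].C[C:2](C)=[CH:7]C(F)(F)F>>C[C:2]1(C)[CH:3]=[N:8][CH2:4][C@@H:7]1C(F)(F)F`: C3-C2 forms and C4-C7 forms. On each path C7-C2 drops to a single bond, and C3-N8 drops from a triple to a double bond. The products, `C[C:2]1(C)[CH2:4][N:8]=[CH:3][C@H:7]1C(F)(F)F` and `C[C:2]1(C)[CH:3]=[N:8][CH2:4][C@@H:7]1C(F)(F)F`, are five-membered rings with one nitrogen. In the ring of path 2, C4 is bonded to C2; in the ring of path 1, C4 is bonded to C7.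

The progress of a forming bond is read here from its bond order, and by bond order is meant the Wiberg bond order in the IAO basis, at B3LYP-D3(BJ)/def2-SVP. Three things are open. How long are the forming bonds at each transition state? How far have they come? And how high is the barrier on each path?

Path 2 comes up for inspection now. Its saddle point shows 2.42 Å for C3-C7 and 2.46 Å for C4-C2 at the transition state of path 2. As for bond order, on average the two forming bonds stand at 24% of their change in bond order. Between the two bonds themselves, at the transition state of path 2, C4-C2 and C3-C7 are about equally far along, and the optimised structure has a synchronicity of 0.95 at the transition state of path 2.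

Path 1 makes the other pair of bonds. At its saddle point the calculation finds 2.34 Å for C3-C2 and 2.56 Å for C4-C7 at the transition state of path 1. In terms of bond order, on average the two forming bonds stand at 24% of their change in bond order. The same structure has a synchronicity of 0.89 at the transition state of path 1.

That leaves the barriers, and with them the convention for every energy: unless something else is named, barriers are counted from the separated molecules and given in electronic energy, in the gas phase, at ωB97M-V/def2-TZVP//B3LYP-D3(BJ)/def2-SVP. In the calculation, going from path 2 to path 1 lowers the barrier in electronic energy above the separated molecules at ωB97M-V/def2-TZVP//B3LYP-D3(BJ)/def2-SVP in the gas phase by 2.0 kcal/mol, from 7.8 kcal/mol to 5.8 kcal/mol. The verdict on the fork is this: path 1 is favoured over path 2, of the paths computed.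

What sets the two saddle points apart? One question is where each stands on its path, and here the transition state is early in both paths. Another is the progress of the forming bonds, where the mean share of their change in bond order that the two forming bonds have made at the transition state of path 2, 24%, and that at the transition state of path 1, 24%, are about the same. A third is the synchronicity of each pair of bonds, and the synchronicity at the transition state of path 1, 0.89, is smaller than that at the transition state of path 2, 0.95.

The two rings can also be compared with each other as products: the reaction energy in electronic energy between the separate, relaxed molecules of the two sides at ωB97M-V/def2-TZVP//B3LYP-D3(BJ)/def2-SVP in the gas phase on path 1, -76.1 kcal/mol, is lower than that on path 2, -74.9 kcal/mol.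

One comparison remains, from the calculation that optimised the geometries: the barrier in electronic energy above the separated molecules at B3LYP-D3(BJ)/def2-SVP in the gas phase on path 2, 4.3 kcal/mol, is higher than that on path 1, 2.6 kcal/mol.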